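Read the groups around the reacting atoms straight off the drawing of this step: `C=C[C:5](=C)[C:1](=[O:3])[NH:6]C>>[O+:3]#[C-:1].C=C[C:5](=C)[NH:6]C`. The steps of its class are taken from two public data sets and computed anew: those in which the same pattern of bonds between the same elements forms, breaks and changes in order. The reactant is a secondary amide built on a diene, a kind of molecule any synthetic chemist can sketch from memory. C1 is the carbonyl carbon. It holds O3 by a double bond, N6 by a single bond, and C5 as its third neighbour. C5 is an internal carbon of the diene and carries no hydrogen. Besides C1, it bears a vinyl group and a methylene end joined to it by a double bond. N6 is the amide nitrogen, and it bears a methyl group and one hydrogen. N6 and C5 are both attached to C1 and are not attached to each other in the reactant. Neither the reactant nor either product has a ring as drawn.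

Now the bonds. N6-C1 breaks and C1-C5 breaks, so C1 keeps O3 as its one neighbour. N6-C5 forms in the same step. At the saddle point, C1, C5 and N6 form a three-membered ring, and C1-O3 lies outside that ring. C1-O3 is drawn double in the amide and triple in the product carbon monoxide, `[C-:1]#[O+:3]`, with a negative formal charge on C1 and a positive one on O3. The other product, `C=C[C:5](=C)[NH:6]C`, is a diene with a new bond from C5 to the nitrogen, which now bears C5, its methyl group and its hydrogen. The four carbons of the diene are drawn the same on both sides of the arrow.

Counted from the minimum at the reactant end of the path: electronic energies, gas phase, geometries from B3LYP-D3(BJ)/def2-SVP throughout. Between B3LYP/def2-SVP and B3LYP-D3(BJ)/def2-SVP this step's barrier moves by +0.1 kcal/mol: from 91.3 kcal/mol to 91.4 kcal/mol. Eight of ten of the 58 steps of its class computed alike show a move between -1.3 kcal/mol and -0.1 kcal/mol, with a median of -0.6 kcal/mol: this step lies over the upper end of that span. In eight of ten or more of these steps the class's median, added to the barrier at B3LYP/def2-SVP, gave the barrier at B3LYP-D3(BJ)/def2-SVP to within 0.7 kcal/mol: on a next step of the class computed alike allow for that much. For this step too the sum came within the allowance: 90.7 kcal/mol, 0.7 kcal/mol from its barrier at B3LYP-D3(BJ)/def2-SVP; the allowance is the longer of the span's two sides, so a step beyond the span's nearer end can still lie within the allowance; without the median added the miss is 0.1 kcal/mol; this step is one of the 58 steps counted.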